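Where does the methyl carbon stand between the nitrogen and the bromine at the saddle point?

I begin with the drawing: `C([C@@H]1CCC=C(c2ccc(C)cc2)C1)[N:4]1CC=C(CC1)c1ccccc1.[CH3:2][Br:9]>>Cc1ccc(C2=CCC[C@@H](C[N@+:4]3([CH3:2])CC=C(c4ccccc4)CC3)C2)cc1.[Br-:9]`

In kind, the step is a halide displacement at carbon by a tertiary amine.

I read the change off the labels. Two bonds change. N4-C2 forms. C2-Br9 breaks.

Now I look at what surrounds those atoms. N4 carries three carbons and no hydrogen. The bromomethane brings C2, which carries three hydrogens and Br9. Besides its two benzene rings, the substrate holds two six-membered rings with one double bond each. N4 sits in one of them, and that ring bears the phenyl group. The other ring bears the methylphenyl group and is tied to N4 through a methylene group. In the product, N4 carries four carbons and a formal positive charge. Br9 stands alone as bromide.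

That settles the bookkeeping. Three questions remain open. What is the shape around C2? How much of each bond is present at the saddle point? Which partner gives up charge?

I take the shape at once. What angle do the three reacting atoms make? The calculation yields an angle N4-C2-Br9 of 179° in the transition structure.

Now the distances. I write down C2-Br9 measuring 1.94 Å at the path's start. For the saddle point I note 1.99 Å for N4-C2 and 2.43 Å for C2-Br9 at the saddle. On the other side of the step I note N4-C2 measuring 1.50 Å at the product end.

Lengths alone leave me short of a bond count, and I want one. Here Wiberg bond orders and charges were taken from GFN2-xTB. I read a bond order of 0.35 for N4-C2 at the saddle and a bond order of 0.59 for C2-Br9.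

Which way does charge go between the two partners? The substrate has given up charge at the saddle point, and the bromomethane has taken up charge at the transition state.

I commit to that picture and turn to the last question: how high is this step?

A neural network potential named OrbMol v2 yielded both energies and geometries.

Here, the zero is the partners' complex, in gas-phase free energy (Grimme's treatment of low modes, 298 K, 1 atm), unless noted.

The calculation returns a barrier that comes to 27.4 kcal/mol. The path was followed from a single starting conformer. The potential approximates ωB97M-V in def2-TZVPD.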